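Two bonds have to form in `CC(=O)[C:4]#[N+:2][S-:8].c1coc([CH:5]=[O:1])n1>>CC(=O)[C:4]1=[N:2][S:8][C@H:5](c2ncco2)[O:1]1`: C4-O1 and S8-C5. None is drawn as breaking outright. O1-C5 drops to a single bond, and C4-N2 drops to a double bond.

As drawn, from left to right, this step is a 1,3-dipolar cycloaddition of a nitrile sulfide to a carbonyl group.

Partner A is `CC(=O)[C:4]#[N+:2][S-:8]`, which bears N2, C4 and S8, and partner B is `[O:1]=[CH:5]c1ncco1`, which bears O1 and C5.

What stands on and around the reacting atoms? In partner A, N2 lies between C4 and S8, with the formal positive charge on N2 and the formal negative charge on S8. An acetyl group sits on C4. In partner B, C5 and O1 are directly bonded, and C5 bears a hydrogen and the oxazole ring, joined through the ring carbon between its nitrogen and its oxygen. The drawn product contains a new five-membered ring. Going round it, one meets C4, N2, S8, C5 and O1.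

So C4 has to reach O1 while S8 reaches C5. How long are these two contacts at the transition state? The optimised structure has lengths of 1.91 Å for C4-O1 and 2.60 Å for S8-C5 at the transition state, and it carries a single imaginary frequency of 343i cm-1. Beside these stand C4-O1 at 1.38 Å at the product end of the path and S8-C5 at 1.90 Å.

Lengths of two different kinds of bond are hard to set against each other, so how much bonding is actually there? Charges are IAO charges and bond orders are Wiberg bond orders in the IAO basis, at B3LYP-D3(BJ)/def2-SVP. The new contacts carry a C4-O1 bond order of 0.35 at the transition state and an S8-C5 bond order of 0.33. The two drawn multiple bonds stand at a C4-N2 bond order of 2.15 and an O1-C5 bond order of 1.50.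

How far along the way to the product is that? C4-O1 has covered 34% of the way to its product bond order, and S8-C5 has covered 35% of the way to its product bond order. S8-C5 and C4-O1 are about equally far along at the transition state.

Does the path pass through an intermediate, and where between reactant and product does the saddle point lie? The path has a single stage, and this is an early transition state.

Which partner gives electrons on the way there? Partner A has given up 0.12 e of charge at the transition state, and partner B has taken up 0.12 e of charge at the transition state. Among the frontier orbitals, the gap from the HOMO of partner A to the LUMO of partner B at B3LYP-D3(BJ)/def2-SVP, 4.2 eV, is smaller than the gap from the HOMO of partner B to the LUMO of partner A at B3LYP-D3(BJ)/def2-SVP, 4.8 eV.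

What does it cost to bend each partner into shape, and what comes back once they touch? The level is B3LYP-D3(BJ)/def2-TZVP//B3LYP-D3(BJ)/def2-SVP in the gas phase and the energies are given in enthalpy, unless something else is named; a barrier is counted from the complex of the two partners. For the bending, the electronic distortion energy of partner B at B3LYP-D3(BJ)/def2-SVP in the gas phase, 6.5 kcal/mol, is smaller than that of partner A, 18.8 kcal/mol. Against that cost stands an electronic interaction energy of -27.3 kcal/mol between the two distorted partners at the transition state at B3LYP-D3(BJ)/def2-SVP in the gas phase.

How high is the pass itself? The calculation gives a barrier of 9.7 kcal/mol in enthalpy above the complex of the two partners at B3LYP-D3(BJ)/def2-TZVP//B3LYP-D3(BJ)/def2-SVP in the gas phase.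

Where does the step end? The path closes with a -17.0 kcal/mol reaction energy in enthalpy between the minima at the two ends of the path at B3LYP-D3(BJ)/def2-TZVP//B3LYP-D3(BJ)/def2-SVP in the gas phase. For steps of this kind the more reliable ωB97M-V/def2-TZVP puts the reaction energy about 10 kcal/mol lower than B3LYP-D3(BJ)/def2-TZVP does, which would make it about -27 kcal/mol in enthalpy for this step.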